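`CC(N)(N)[C:4](=[O:9])[CH2:5][OH:2]`

Two bonds have to be made here, C4-H5 and O9-H2, and two have to be broken, C5-H5 and O2-H2. The starting material `CC(N)(N)[C:4](=[O:9])[CH2:5][OH:2]` carries a ketone at C4 and a hydroxymethyl group at C5 next to it. The product `CC(N)(N)[CH:4]([OH:9])[CH:5]=[O:2]` has the two functions swapped: C4 now holds the hydroxyl group and the former H5, and C5 is the aldehyde carbon. Along the way C5-O2 rises to a double bond and C4-O9 drops to a single bond. H5 travels from one carbon to its neighbour, while H2 passes from one oxygen to the other. The carbon bearing the methyl group and the two amino groups stays as it is drawn on both sides.

At the saddle point the reacting atoms form a ring of six atoms: C4, O9, H2, O2, C5 and H5. That saddle point, and the minima on both sides of it, were optimised at B3LYP-D3(BJ)/def2-SVP in the gas phase. Every other level named below is a single point on those same geometries.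

For someone planning around such a hydrogen shuffle, the practical questions are these. How high is the climb to the saddle point? How much does the answer depend on the level named beside it? What does each change of level do to the number?

A word on conventions comes before any energy: energies are given in electronic energy at B3LYP-D3(BJ)/def2-SVP in the gas phase, unless something else is named, and a barrier is counted from the minimum at the reactant end of the path.

The shifts come ahead of the barriers themselves, starting with the level that shares the basis set of the geometries. Set against B3LYP-D3(BJ)/def2-SVP, B3LYP/def2-SVP//B3LYP-D3(BJ)/def2-SVP moves the barrier, counted from the minimum at the reactant end of the path, by 0.0 kcal/mol, which counts as about the same, both in electronic energy in the gas phase. Next is the level that differs in both parts of its name. Set against B3LYP-D3(BJ)/def2-SVP, M06-2X/def2-TZVP//B3LYP-D3(BJ)/def2-SVP raises the barrier, counted from the minimum at the reactant end of the path, by 2.9 kcal/mol, both in electronic energy in the gas phase.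

Now the barriers, in that order of levels. On the geometries optimised at B3LYP-D3(BJ)/def2-SVP, the saddle point's and those of the minima on both sides, the barrier in electronic energy above the minimum at the reactant end of the path in the gas phase comes to 42.3 kcal/mol at B3LYP-D3(BJ)/def2-SVP, 42.3 kcal/mol at B3LYP/def2-SVP and 45.3 kcal/mol at M06-2X/def2-TZVP.

What remains is the energy balance between ketone and aldehyde. The geometry's own level yields a reaction energy of 1.7 kcal/mol in electronic energy between the minima at the two ends of the path at B3LYP-D3(BJ)/def2-SVP in the gas phase. The second level in the list returns a reaction energy of 2.3 kcal/mol in electronic energy between the minima at the two ends of the path at B3LYP/def2-SVP//B3LYP-D3(BJ)/def2-SVP in the gas phase. The third level completes the series with a reaction energy of 1.4 kcal/mol in electronic energy between the minima at the two ends of the path at M06-2X/def2-TZVP//B3LYP-D3(BJ)/def2-SVP in the gas phase.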